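I start with what is drawn: `CCC(=O)[C@@:2](C)([CH2:3][CH:1]=[CH2:4])[CH:8]=[CH2:7]`. C2 is a quaternary carbon. It carries a methyl group, the propanoyl carbonyl carbon, the methylene C3 and the vinyl carbon C8. C3 leads on to C1, and C1 is double-bonded to the terminal methylene C4. C8 is double-bonded to the terminal methylene C7. Two alkene arms hang from one carbon, then, and the ketone sits right next to it.

Now the product: `CCC(=O)/[C:2](C)=[CH:8]/[CH2:7][CH2:4][CH:1]=[CH2:3]`. I go through the bonds one at a time. C4-C7 forms, joining the two terminal carbons. C3-C2 breaks, so the allyl arm leaves the quaternary centre. C1-C3 rises to a double bond. C2-C8 rises to a double bond, and this new alkene stands beside the carbonyl group. C4-C1 drops to a single bond. C8-C7 drops to a single bond. One bond made, one bond broken, both double bonds moved over.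

At the saddle point the reacting atoms C2, C3, C1, C4, C7 and C8 form a ring of six atoms, and its shape is a chair. That structure, and the minima on both sides of it, were optimised at B3LYP-D3(BJ)/def2-SVP. Every other level here is a single point on those structures.

What do I want to know? How high is the barrier? And by how much does the number differ once I read it at another level?

I fix the convention before any energy: barriers are counted from the reactant at its lowest located minimum; unless something else is named they are given in electronic energy, in the gas phase, at B3LYP-D3(BJ)/def2-SVP.

Shifts come before absolute values. I take the level that keeps the same functional name, and set against B3LYP-D3(BJ)/def2-SVP, B3LYP/6-31G(d)//B3LYP-D3(BJ)/def2-SVP raises the barrier, counted from the reactant at its lowest located minimum, by 1.9 kcal/mol, both in electronic energy in the gas phase (this shift includes the effect of dropping the dispersion correction). Next I stay with that basis set and change the functional name, and set against B3LYP-D3(BJ)/def2-SVP, M06-2X/6-31G(d)//B3LYP-D3(BJ)/def2-SVP raises the barrier, counted from the reactant at its lowest located minimum, by 5.4 kcal/mol, both in electronic energy in the gas phase. The remaining level has the triple-zeta basis, and set against B3LYP-D3(BJ)/def2-SVP, ωB97X-D/def2-TZVP//B3LYP-D3(BJ)/def2-SVP raises the barrier, counted from the reactant at its lowest located minimum, by 7.8 kcal/mol, both in electronic energy in the gas phase.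

Now the barriers themselves, in the same order of levels: keeping the structures of the saddle point and of the minima on both sides as B3LYP-D3(BJ)/def2-SVP gave them, the barrier in electronic energy above the reactant at its lowest located minimum in the gas phase is 27.7 kcal/mol at B3LYP-D3(BJ)/def2-SVP, 29.6 kcal/mol at B3LYP/6-31G(d), 33.2 kcal/mol at M06-2X/6-31G(d) and 35.5 kcal/mol at ωB97X-D/def2-TZVP.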